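What could the forecaster see? It could see the drawing and the list of bonds that change. It could see no energy, no distance and no charge. I start from the same place, with the reaction as drawn: `CO[C:6]1=[CH:2][C:4](=O)[C@@H:9]1OC(F)(F)F>>CO/[C:6]([CH:2]=[C:4]=O)=[CH:9]/OC(F)(F)F`.

As drawn, from left to right, this step is an electrocyclic ring opening of a cyclobutenone to a vinylketene.

I read the reactant first. It holds one four-membered ring. Now the atoms. C4 carries the carbonyl oxygen. C9 carries one hydrogen and the trifluoromethoxy group. C6 carries the methoxy group. C2 carries one hydrogen and is double-bonded to C6. I commit to that reading.

Now the changes. Four bonds are on the list. One breaks, and the other three change order. C4-C9 breaks, and the ring is gone. C4-C2 rises to a double bond. C6-C9 rises to a double bond. C2-C6 drops to a single bond. In the product C4 is a ketene carbon, bound to C2 and to its oxygen. C9 is an alkene carbon bearing the trifluoromethoxy group. The drawn product is an open chain.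

Next I follow the forecaster, step by step. The forecaster reasoned that an oxygen on C9 would normally help the opening. It reasoned that the lone pairs would donate into the breaking bond. The forecaster argued that the fluorines would pull those lone pairs back, so the help should be weak. The methoxy group on C6 was thought to shift the barrier only slightly. The forecaster concluded that the barrier should sit somewhat below that of a bare cyclobutenone, and that the difference would be undramatic. The forecaster assumed that the opening would be close to thermoneutral. A transition state neither early nor late should follow from that. The forecaster judged that the saddle point should be central. The forecaster pictured a stretched C4-C9 at that point.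

That leaves me three questions, and I take them in turn. How high is the climb? How long is the breaking bond at the top? Where on the path does the top sit?

Now the calculation speaks. The level is ωB97M-V/def2-TZVP//B3LYP-D3(BJ)/def2-SVP in the gas phase and the energies are given in electronic energy, unless something else is named; a barrier is counted from the reactant at its lowest located minimum.

I begin with the height, across several functionals. The barrier in electronic energy above the reactant at its lowest located minimum in the gas phase, always with the saddle point and the minima on both sides as optimised at B3LYP-D3(BJ)/def2-SVP, comes to 29.5 kcal/mol at B3LYP-D3(BJ)/def2-SVP, 28.3 kcal/mol at B3LYP-D3(BJ)/def2-TZVP, 33.3 kcal/mol at M06-2X/6-31G(d), 32.0 kcal/mol at PBE0-D3(BJ)/def2-TZVP and 32.6 kcal/mol at ωB97M-V/def2-TZVP. On the height of the climb, the blind forecast of 26.0 kcal/mol for the barrier in electronic energy above the reactant at its lowest located minimum at ωB97M-V/def2-TZVP//B3LYP-D3(BJ)/def2-SVP in the gas phase was 6.6 kcal/mol too low.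

I stay with the height for now. Going from the gas phase to the SMD (solvation model based on density) continuum model of toluene at B3LYP-D3(BJ)/def2-SVP, in electronic energy, raises the barrier, counted from the reactant at its lowest located minimum, by 1.8 kcal/mol. Going from the gas phase to the SMD (solvation model based on density) continuum model of acetonitrile at B3LYP-D3(BJ)/def2-SVP, in electronic energy, raises the barrier, counted from the reactant at its lowest located minimum, by 2.7 kcal/mol.

Next come the two ends of the step. The opening as a whole comes with a 3.8 kcal/mol reaction energy in electronic energy between the separate, relaxed molecules of the two sides at ωB97M-V/def2-TZVP//B3LYP-D3(BJ)/def2-SVP in the gas phase. At this level the opening lies further uphill than the forecaster's guess of close to thermoneutral.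

Now I go to the top of the climb. The saddle point has a single imaginary frequency of 456i cm-1. The breaking bond starts with C4-C9 at 1.58 Å at the reactant end of the path and reaches C4-C9 at 2.19 Å at the transition state. The forecast of 2.10 Å for C4-C9 was 0.09 Å too short, which counts as a hit.

I want the electrons next. Charges are IAO charges and bond orders are Wiberg bond orders in the IAO basis, at B3LYP-D3(BJ)/def2-SVP. The reactant end has C4 with a charge of 0.37 e at the reactant end of the path and C9 with a charge of 0.01 e. The saddle point has C4 with a charge of 0.43 e at the transition state and C9 with a charge of -0.12 e.

Then the whole path. Along the path the bonds change in one stage. I read the four bonds at the saddle point in turn. The breaking bond shows a C4-C9 bond order of 0.35 at the transition state. The ketene side shows a C4-C2 bond order of 1.37. The alkene side shows a C6-C9 bond order of 1.26. Between them stands a C2-C6 bond order of 1.29. C4-C9 stands at 64% of its change in bond order. My third question was where the saddle point sits on the path: the blind forecast that the transition state would be central does not hold: the saddle point is late.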